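Start with what hangs on the reacting atoms. The open chain `[H]/[N:7]=[N:5]\[C:6](N)=[CH:3]\N` runs N7, N5, C6, C3. N7 is the outer nitrogen of the azo unit and carries one hydrogen. N5 is the inner azo nitrogen and is tied to C6. C6 bears an amino group, and C3, the carbon at the other end of the chain, bears a second amino group and one hydrogen. In the product `N[CH:3]1[NH:7][N:5]=[C:6]1N` these four atoms make up a four-membered ring, so the two chain ends must have joined.

On the drawn structures the bookkeeping is short. C3-N7 forms. C6-C3 drops to a single bond, C6-N5 rises to a double bond, and N5-N7 drops to a single bond. Nothing is cut.

The forecaster reasoned that one new bond with the shifts along the chain riding on it should give a smooth passage in one stage. The forecaster argued that the two amino groups would feed electron density into the azo unit and so would make the open chain comfortable, though it was mistaken to count both, as only the amino group on C3 is conjugated through to that unit. It reasoned that the small ring would be an uncomfortable place and that the amino group on C3 would lose its conjugation once that carbon turns tetrahedral. The forecaster concluded that the step should be uphill, and it expected a late transition state. The forecaster held that closures to four-membered rings are costly by nature and that the comfort of this reactant would add to the price.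

Now the walk along the path, and two conventions come with it: the level is B3LYP-D3(BJ)/def2-SVP in the gas phase and the energies are given in electronic energy, unless something else is named; a barrier is counted from the minimum at the reactant end of the path. Also, the bond orders are of Wiberg's kind, in the IAO basis and the charges are IAO charges.

The thing to watch is the gap between the chain ends, C3 and N7. On the way up, 24% into the stretch of the path in which the bonds change, the electronic energy at B3LYP-D3(BJ)/def2-SVP in the gas phase stands at 22.1 kcal/mol above the minimum at the reactant end of the path; C3-N7 is 2.32 Å long (bond order 0.26).

How high is the top? The calculation gives a barrier of 29.3 kcal/mol in electronic energy above the minimum at the reactant end of the path at B3LYP-D3(BJ)/def2-SVP in the gas phase. A single-point check on the same geometries gives a barrier of 28.9 kcal/mol in electronic energy above the minimum at the reactant end of the path at ωB97M-V/def2-TZVP//B3LYP-D3(BJ)/def2-SVP in the gas phase. On the height, the blind forecast of 39.0 kcal/mol for the barrier in electronic energy above the minimum at the reactant end of the path at B3LYP-D3(BJ)/def2-SVP in the gas phase came out 9.7 kcal/mol too high.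

Where along the bond changes does that top sit? According to the calculation, the transition state comes at 46% of the stretch of the path in which the bonds change. On the position, the blind forecast that the transition state would be late does not hold: judged by how far the bond changes have come, the transition state is central.

Past the top, look again at the same pair of atoms and at what the energy has become. On the product side, 73% into the stretch of the path in which the bonds change, the electronic energy at B3LYP-D3(BJ)/def2-SVP in the gas phase stands at 21.4 kcal/mol above the minimum at the reactant end of the path; C3-N7 is 1.84 Å long (bond order 0.78).

That leaves the question of whether the four bond changes come as one event. On the shape of the path, the blind forecast that the path would run in one stage holds: along the path the bonds change in one stage.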